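`c1ccc([C:8]#[N+:9][CH2-:4])cc1.COC(=O)C[C:7]#[CH:1]`

Two bonds have to be made, C8-C1 and C4-C7, and none has to be broken, in the reaction `c1ccc([C:8]#[N+:9][CH2-:4])cc1.COC(=O)C[C:7]#[CH:1]>>COC(=O)C[C:7]1=[CH:1][C:8](c2ccccc2)=[N:9][CH2:4]1`.

The step drawn here, read from left to right, is a 1,3-dipolar cycloaddition of a nitrile ylide to an alkyne.

On the left stands a chain of three atoms. C8 bears the phenyl ring and is joined by a triple bond to N9, which carries the formal positive charge. N9 is bonded to the methylene end C4, which carries the formal negative charge. The partner is a terminal alkyne: C1 is its terminal carbon, and C7 bears a methylene carbon that links it to the methyl ester group. The drawing pairs C8 with the terminal carbon C1 and C4 with the inner carbon C7.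

The molecule on the right holds a five-membered ring and no formal charges. Within it, C1-C7 drops to a double bond, and C8, still bearing the phenyl ring, is double-bonded to N9. The phenyl ring and the ester group are drawn alike on both sides. The structures leave open where the transition state stands on the path and how high it lies.

The setting, unless another is named: electronic energy, B3LYP-D3(BJ)/def2-SVP, the gas phase, with a barrier measured from the complex of the two partners. Bond orders are Wiberg bond orders in the IAO basis and charges are IAO charges. The path has a single stage.

Where does the transition state lie? 28% of the stretch of the path in which the bonds change lies before the transition state.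

How far have the bond changes come there? Judged by how far the bond changes have come at the transition state, 19% on average (under 40% early, over 60% late), the transition state is early; the per cent of the stretch says where it lies on the way, which is another measure.

How high is the climb to this transition state? The calculation gives a barrier of 11.6 kcal/mol in electronic energy above the complex of the two partners at B3LYP-D3(BJ)/def2-SVP in the gas phase. Right beside it stands a barrier of 13.2 kcal/mol in electronic energy above the complex of the two partners at ωB97M-V/def2-TZVP//B3LYP-D3(BJ)/def2-SVP in the gas phase.

What lengths do C8-C1 and C4-C7 have on this climb? 28% into the stretch of the path in which the bonds change, the electronic energy at B3LYP-D3(BJ)/def2-SVP in the gas phase stands at 11.6 kcal/mol above the complex of the two partners; C8-C1 is 2.43 Å long (bond order 0.21), C4-C7 is 2.54 Å long (0.19).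

And what do C8-C1 and C4-C7 show at the close of the stretch? 99% into that stretch the energy stands at -65.0 kcal/mol; C8-C1 is 1.68 Å long (bond order 0.99), C4-C7 is 1.53 Å long (1.00).

At 99% of that stretch the path is not yet at its end: the energy there lies 24.1 kcal/mol above the minimum at the product end of the path. The calculation arrives at a reaction energy of -89.1 kcal/mol in electronic energy between the minima at the two ends of the path at B3LYP-D3(BJ)/def2-SVP in the gas phase.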